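`C1CC1[N+:9](=[CH2:6])[O-:2].CN(C)[CH:3]=[CH2:5]`

Student: A nitrone with a three-carbon ring on its nitrogen meets an alkene that carries a dimethylamino group. How do the new bonds come about, and how high is the climb?

Tutor: Two bonds have to be made, C6-C5 and O2-C3, and the reaction as drawn is `C1CC1[N+:9](=[CH2:6])[O-:2].CN(C)[CH:3]=[CH2:5]>>CN(C)[C@H:3]1[O:2][N:9](C2CC2)[CH2:6][CH2:5]1`. Two double bonds go with them: C6-N9 drops to a single bond, and C5-C3 drops to a single bond. As drawn, from left to right, this step is a 1,3-dipolar cycloaddition of a nitrone to an alkene.

Take the partners one at a time. In `[CH2:6]=[N+:9]([O-:2])C1CC1`, N9 carries the formal positive charge and O2 the formal negative charge; N9 also bears the three-carbon ring, and C6 is a methylene end joined to N9 by the double bond. In `[CH2:5]=[CH:3]N(C)C`, C3 bears the dimethylamino group and C5 is the methylene end. Read the labels across the two partners: the methylene end C6 of the one meets the methylene end C5 of the other, and O2 meets C3, the carbon with the dimethylamino group. The drawn product `CN(C)[C@@H:3]1[CH2:5][CH2:6][N:9](C2CC2)[O:2]1` is a ring of five atoms, O2, N9, C6, C5 and C3, with the dimethylamino group still on C3 and the three-carbon ring still on N9.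

Two conventions come next. Energies are given in electronic energy at B3LYP-D3(BJ)/def2-SVP in the gas phase and a barrier is counted from the complex of the two partners, unless something else is named. The transition state computed for this step is the endo one. The bond orders are of Wiberg's kind, in the IAO basis.

Follow the path from the reactant end. Where does the transition state lie? The transition state lies at 41% of the stretch of the path in which the bonds change. How high does it stand? The calculation gives the climb as a 14.3 kcal/mol barrier above the complex of the two partners, in electronic energy at B3LYP-D3(BJ)/def2-SVP in the gas phase. Beside it stands an 18.4 kcal/mol barrier above the complex of the two partners, in electronic energy at ωB97M-V/def2-TZVP//B3LYP-D3(BJ)/def2-SVP in the gas phase.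

How far have the forming bonds come at that saddle point? Early or late is judged here by the bond orders: on average the two forming bonds have come 36% of their way at the transition state (early under 40%, late over 60%), which makes it early; the place on the way, in per cent of the stretch, is a second measure. Which of C6-C5 and O2-C3 has come further there? At the transition state, O2-C3 is less advanced than C6-C5.

Do C6-C5 and O2-C3 change together or one after the other along the path? Along the path C6-C5 changes before O2-C3. At what place in the stretch does each reach the middle of its change? C6-C5 has made half of its change by 42% of the stretch of the path in which the bonds change, and O2-C3 has made half of its change by 66% of that stretch. Along the path the bonds change in one stage.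

Now take the lengths of C6-C5 and O2-C3 at a point on the way. The point at 49% of the stretch of the path in which the bonds change has an electronic energy at B3LYP-D3(BJ)/def2-SVP in the gas phase of 13.1 kcal/mol above the complex of the two partners, with 1.93 Å for C6-C5 (bond order 0.63), 2.31 Å for O2-C3 (0.31).

Then look again at O2-C3, the bond that joins O2 to C3. The point at 98% of that stretch has an energy of -14.1 kcal/mol, with 1.55 Å for C6-C5 (bond order 0.98), 1.60 Å for O2-C3 (0.78).

At 98% of that stretch the path is not yet at its end: the energy there lies 5.6 kcal/mol above the minimum at the product end of the path. For the step the calculation finds a -19.7 kcal/mol reaction energy between the minima at the two ends of the path, in electronic energy at B3LYP-D3(BJ)/def2-SVP in the gas phase.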